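`COC(=O)[N-:7]/[N+:1](C)=[N:5]/C.FC(F)[C:6]#[CH:9]`

Bonds at N5, C6, N7 and C9 have to be made and broken in `COC(=O)[N-:7]/[N+:1](C)=[N:5]/C.FC(F)[C:6]#[CH:9]>>COC(=O)[N:7]1[N:1](C)[N:5](C)[C:6](C(F)F)=[CH:9]1`: which ones are they?

The step drawn here, read from left to right, is a 1,3-dipolar cycloaddition of an azimine to an alkyne.

N5-C6 and N7-C9 form, as two new bonds between the two molecules, and no atom leaves its partner. N5-N1 drops to a single bond, and C6-C9 drops to a double bond.

What are the two molecules on the left? The azimine `C/[N:5]=[N+:1](\C)[N-:7]C(=O)OC` is an open chain of three nitrogens, with N1 in the middle and N7 and N5 at its ends. It has a formal minus charge on N7 and a formal plus charge on N1. The alkyne `[CH:9]#[C:6]C(F)F` is a three-carbon molecule whose triple bond joins C6 and C9.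

What sits at the reacting atoms? N7 carries a methoxycarbonyl group, and N1 and N5 carry one methyl group each. C6 carries a difluoromethyl group, and C9 carries a hydrogen.

What stands on the right? The single product `COC(=O)[N:7]1[CH:9]=[C:6](C(F)F)[N:5](C)[N:1]1C` is a five-membered ring of three nitrogens and two carbons, with no formal charge on any atom. In this ring, the difluoromethyl-bearing C6 is bonded to N5, and the hydrogen-bearing C9 is bonded to N7.

Electronic energies in the gas phase are used throughout; each reaction energy is taken between the separate, relaxed molecules of the two sides; the geometries come from B3LYP-D3(BJ)/def2-SVP and stay the same at both levels. From B3LYP/def2-SVP to B3LYP-D3(BJ)/def2-SVP this step's reaction energy goes from -62.6 kcal/mol to -69.9 kcal/mol: the reaction energy shifts by -7.3 kcal/mol. In this class, with 413 steps counted, the shift has a median of -8.1 kcal/mol, eight of ten from -9.8 kcal/mol to -6.8 kcal/mol; this step is among those counted and lies inside that span. Given a further step of the class, its reaction energy at B3LYP/def2-SVP less 8.1 kcal/mol stands for the one at B3LYP-D3(BJ)/def2-SVP, allowing 1.7 kcal/mol, that span's farthest reach from its median; it is the shift's spread that the margin measures: how near either level comes to the true value is another matter. This step by the rule: -62.6 kcal/mol less 8.1 kcal/mol comes to -70.7 kcal/mol, against -69.9 kcal/mol at B3LYP-D3(BJ)/def2-SVP; the difference, 0.8 kcal/mol, is inside the margin. B3LYP-D3(BJ)/def2-SVP puts this step's reaction energy too low: on the same geometries ωB97M-V/def2-TZVP gives -67.3 kcal/mol.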